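`COC[C:4]1=[C:3](C#N)[C@H:6]2O[C@@H:9]1[CH:2]=[CH:8]2>>COC[C:4]#[C:3]C#N.o1[cH:6][cH:8][cH:2][cH:9]1`

`COc1ccccc1[C:4]1=[C:3](C#N)[C@H:6]2O[C@@H:9]1[CH:2]=[CH:8]2>>COc1ccccc1[C:4]#[C:3]C#N.o1[cH:6][cH:8][cH:2][cH:9]1`

Taken from left to right as drawn, each of the two reactions is a retro-Diels-Alder loss of an alkyne from a 7-oxanorbornadiene to a furan.

Same core in the methoxymethyl member and the 2-methoxyphenyl member. Left-hand side: one bicycle, with C6 and C9 as its ring-junction carbons and three bridges between them. These are the ring oxygen, the pair C3 and C4 joined by a double bond, and the pair C8 and C2 joined by a double bond. C6 is bonded to C3 and C8, C9 to C4 and C2, and the cyano group sits on C3. Right-hand side: two separate molecules. One is furan, built from the ring oxygen with C6, C8, C2 and C9. The other is the alkyne, with C3 and C4 at its triple bond.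

Bonds gone on the right: C6-C3 and C9-C4. Nothing on the right joins two atoms that are unbonded on the left. C4-C3 is double on the left and triple on the right. C6-C8 and C2-C9 each rise to a double bond, and C8-C2 drops to a single bond.

The one changed group is the one on C4, an atom that loses C9-C4, on both sides of the arrow. On the right it stands at the alkyne end opposite the cyano group. Furan carries none of it. In the methoxymethyl member, a methylene carbon is bonded to C4, with the methoxy group on that carbon. In the 2-methoxyphenyl member, a benzene ring carbon is bonded to C4, with the methoxy group on the neighbouring ring carbon.

Structures are not part of the comparison: reactants and products are the gas-phase ones in both media; right-hand side less left-hand side, taken between the separate, relaxed molecules of the two sides: that is either member's reaction energy; reaction energies are ranked with their signs, the more negative being the lower, and not ranked at 1.0 kcal/mol or less apart; the level B3LYP-D3(BJ)/def2-SVP and electronic energy are common to the four reaction energies.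

In the gas phase, 15.0 kcal/mol is computed as the reaction energy of the methoxymethyl member, 13.8 kcal/mol as that of the 2-methoxyphenyl member; the 2-methoxyphenyl member's reaction energy is the lower of the two, by 1.2 kcal/mol.

In a conductor-like polarizable continuum model of acetonitrile the methoxymethyl member shows a reaction energy of 15.6 kcal/mol, the 2-methoxyphenyl member one of 13.9 kcal/mol; the two differ by 1.7 kcal/mol, with the 2-methoxyphenyl member the lower.

Run the 2-methoxyphenyl member's reaction forwards and the methoxymethyl member's backwards, on paper: the energy of that exchange is the 2-methoxyphenyl member's reaction energy less the methoxymethyl member's.

As the medium changes, the methoxymethyl member's reaction energy shifts by +0.6 kcal/mol, the 2-methoxyphenyl member's by +0.1 kcal/mol; that takes the difference from -1.2 kcal/mol to -1.7 kcal/mol: a change of 0.5 kcal/mol.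

For this class the count runs over 202 pairs, which draw on 157 reactions: a reaction energy shifts by 1.0 kcal/mol in the median, a difference by 0.4 kcal/mol (sizes only); eight in ten differences change by 0.8 kcal/mol at most; 108 pairs can be ranked in the gas phase, and in the conductor-like model of acetonitrile the ranking is unchanged in 99, reversed in none and lost, as too close, in 9; the pairs counted for the class include this pair.

Given a further pair from this class, estimate the difference in the conductor-like model of acetonitrile by the one in the gas phase; eight times out of ten the two lie within 0.8 kcal/mol; in 99 of the 108 ranked pairs the lower member stays the same; a difference changes by 0.4 kcal/mol in the median, a reaction energy on its own shifts by 1.0 kcal/mol: at least twice as much; whether the continuum model is right in itself, these counts do not say.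

Carried over unchanged, this pair's difference would be off by 0.5 kcal/mol, within the 0.8 kcal/mol allowed; the ranking is the same both times: the 2-methoxyphenyl member lies lower in the gas phase and in the conductor-like model of acetonitrile.

How often such an estimate holds was counted on some computed cases of the class; for further cases it may hold less often.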